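Student: How high is the barrier for losing dihydrogen from this imine, what does the transition state look like, and how close did a forecast from the structures alone come?

The forecaster could see the drawn structures, the list of bonds that change, and the method to be used. It saw no energy, no distance and no bond order. So let us begin where it began, with the structures.

The reactant is `[H]/N=[CH:5]/C[CH3:3]`. C5 is the imine carbon and carries H5. C3 is the terminal carbon of the chain and carries H3. One methylene carbon stands between C3 and C5. The products are `N=[C:5]1C[CH2:3]1` and `[H][H]`. Four bonds change. C3-H3 breaks and C5-H5 breaks. H5-H3 forms, and C3-C5 forms, which closes a ring of three carbon atoms with the imine nitrogen outside it. The four reacting atoms, C3, H3, H5 and C5, make up a ring of four atoms at the transition state.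

Now the forecast. The forecaster reasoned that two strong bonds from carbon to hydrogen must be given up. It thought that only the bond between the two hydrogens and one bond of a small ring would come back in return. It expected poor bonding in the cramped array of four atoms. In the forecaster's view the imine nitrogen could polarise C5 somewhat, but it should not stabilise such an array. From all this the forecaster expected a very high barrier. The forecaster argued that the small-ring product should lie well above the reactant in energy, so the transition state should be late. The forecaster concluded that C3-C5 should then be on its way to closure at the saddle point, and that C5-H5 should be stretched past the middle of its cleavage.

Next, the geometry that the calculation gives. At the start the calculation gives a C3-H3 distance of 1.10 Å at the reactant end of the path and a C5-H5 distance of 1.11 Å. The saddle point shows 0.99 Å for H5-H3 and 1.79 Å for C3-C5 and 1.71 Å for C3-H3 and 1.42 Å for C5-H5 at the transition state. For the two bonds that form, the far end of the path has an H5-H3 distance of 0.76 Å at the product end of the path and a C3-C5 distance of 1.47 Å.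

Distances say only part of how far each bond has changed, and bond orders add to them. A word on terms: by bond order is meant the Wiberg bond order in the IAO basis, by charge the IAO charge, at B3LYP-D3(BJ)/def2-SVP. For the two bonds to hydrogen that break, the bond order of C3-H3 at the transition state, 0.14, is smaller than that of C5-H5, 0.37. For the two bonds that form, the bond order of H5-H3 at the transition state, 0.32, is smaller than that of C3-C5, 0.52. Over all four, on average the four forming and breaking bonds stand at 58% of their change in bond order at the transition state. As for the course of the path, along the path the bonds change in one stage.

The charges on the two hydrogens can be followed as well. The calculation gives H3 with a charge of 0.12 e at the reactant end of the path and H5 with a charge of 0.09 e. At the saddle point it gives H3 with a charge of 0.20 e at the transition state and H5 with a charge of 0.03 e.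

Now your question about the height. First the convention: energies are given in electronic energy at M06-2X/def2-TZVP//B3LYP-D3(BJ)/def2-SVP in the gas phase, unless something else is named, and a barrier is counted from the minimum at the reactant end of the path. According to the calculation, on this one geometry the barrier in electronic energy above the minimum at the reactant end of the path in the gas phase comes to 120.5 kcal/mol at B3LYP-D3(BJ)/def2-SVP, 122.0 kcal/mol at ωB97M-V/def2-TZVP and 120.6 kcal/mol at M06-2X/def2-TZVP. For the step as a whole the calculation gives a reaction energy of 50.5 kcal/mol in electronic energy between the minima at the two ends of the path at M06-2X/def2-TZVP//B3LYP-D3(BJ)/def2-SVP in the gas phase.

That leaves the comparison, item by item. On the barrier: the blind forecast of 108.0 kcal/mol for the barrier in electronic energy above the minimum at the reactant end of the path at M06-2X/def2-TZVP//B3LYP-D3(BJ)/def2-SVP in the gas phase came out 12.6 kcal/mol too low. On the place of the saddle point along the path: the blind forecast that the transition state would be late does not hold: the saddle point is central. On the bond that closes the ring: the blind forecast of 2.00 Å for C3-C5 at the transition state came out 0.21 Å too long. On the bond from the imine carbon to its hydrogen: the forecast of 1.50 Å for C5-H5 came out 0.08 Å too long, which counts as a hit.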